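`C/[N+:5]([CH2-:1])=[CH:7]\[C:2](C)=O.COC[C:3]#[CH:4]`

Two bonds have to be made, C7-C4 and C1-C3, and none has to break outright in the reaction as drawn: `C/[N+:5]([CH2-:1])=[CH:7]\[C:2](C)=O.COC[C:3]#[CH:4]>>COC[C:3]1=[CH:4][C@@H:7]([C:2](C)=O)[N:5](C)[CH2:1]1`. As drawn, from left to right, this step is a 1,3-dipolar cycloaddition of an azomethine ylide to an alkyne. I read the partners one at a time. The ylide is `C/[N+:5]([CH2-:1])=[CH:7]\[C:2](C)=O`. N5 carries the formal plus charge and C1, a methylene end, the formal minus charge. N5 also bears a methyl group. C7 holds one hydrogen and the acetyl group, and C2 is the carbonyl carbon of that group. The alkyne is `COC[C:3]#[CH:4]`. C3 carries the methoxymethyl group. C4 is the terminal carbon and keeps its hydrogen. I pair the atoms by their labels: C1 goes to C3, and C7 goes to C4. C4-C3 drops to a double bond, and C7-N5 drops to a single bond. C3 and C4 stay joined, and C1 and C7 stay joined through N5. The product is `COCC1=C[C@@H](C(C)=O)N(C)C1`. Its ring has five members, one of them nitrogen. The methoxymethyl group and the acetyl group stand outside that ring.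

That settles the drawing. I want three things now: the place of the transition state on the path, the lengths of C7-C4 and C1-C3 there, and the height of the barrier. I fix the terms. Energies are given in electronic energy at B3LYP-D3(BJ)/def2-SVP in the gas phase and a barrier is counted from the complex of the two partners, unless something else is named. By bond order is meant the Wiberg bond order in the IAO basis.

Where does the transition state lie? The transition state comes at 37% of the stretch of the path in which the bonds change. Its shape is s-cis: the carbonyl group on C7 has its oxygen on the same side of its bond to C7 as the double bond C7-N5. I look at C7-C4 and C1-C3 next. The point at 37% of the stretch of the path in which the bonds change has an electronic energy at B3LYP-D3(BJ)/def2-SVP in the gas phase of 8.0 kcal/mol above the complex of the two partners, with 2.45 Å for C7-C4 (bond order 0.22), 2.33 Å for C1-C3 (0.26).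

How far have the bond changes come at the transition state? Judged by how far the bond changes have come at the transition state, 24% on average (under 40% early, over 60% late), the transition state is early; the per cent of the stretch says where it lies on the way, which is another measure.

How high is the barrier? The calculation gives a barrier of 8.0 kcal/mol in electronic energy above the complex of the two partners at B3LYP-D3(BJ)/def2-SVP in the gas phase. Beside it I set a barrier of 8.7 kcal/mol in electronic energy above the complex of the two partners at ωB97M-V/def2-TZVP//B3LYP-D3(BJ)/def2-SVP in the gas phase. The path has a single stage.

I go on along the path and read C7-C4 and C1-C3 once again. The point at 98% of the stretch of the path in which the bonds change has an electronic energy at B3LYP-D3(BJ)/def2-SVP in the gas phase of 40.8 kcal/mol below the complex of the two partners, with 1.65 Å for C7-C4 (bond order 0.92), 1.55 Å for C1-C3 (0.96). From the point at 98% of that stretch the energy has 22.2 kcal/mol yet to fall to the minimum at the product end of the path. The step has a reaction energy that comes to -63.0 kcal/mol in electronic energy between the minima at the two ends of the path at B3LYP-D3(BJ)/def2-SVP in the gas phase.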